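`CC(=O)[N:7]=[S@@:1](C#N)[CH2:3][C:8](C)=[CH2:9]`

One bond has to be made and one has to be broken here: C9-N7 forms and C3-S1 breaks, in the step `CC(=O)[N:7]=[S@@:1](C#N)[CH2:3][C:8](C)=[CH2:9]>>CC(=O)[N:7]([CH2:9][C:8](C)=[CH2:3])[S:1]C#N`. As drawn, from left to right, this step is a [2,3] rearrangement of an allyl sulfilimine to an N-allyl sulfenamide.

Read the reactant atom by atom. S1 carries the cyano group, holds C3, and is joined by a double bond to N7. N7 bears the acetyl group. C3 is a methylene carbon attached to C8, and C8 bears a methyl group and is doubly bonded to C9, the terminal methylene carbon. In the product, N7 is bonded to three atoms: the carbonyl carbon of the acetyl group, S1 and C9. S1 has kept its cyano group and has two neighbours, N7 and the cyano carbon. The allyl unit has been turned round: it was attached through C3, and it is attached through C9. C8-C3 rises to a double bond, and C9-C8 and S1-N7 each drop to a single bond. The methyl group stays on C8.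

Now for the path itself. For the numbers to come, unless the sentence names something else, read every energy as electronic energy at B3LYP-D3(BJ)/def2-SVP in the gas phase and every barrier as measured from the minimum at the reactant end of the path. As for the bonds, the bond orders are of Wiberg's kind, in the IAO basis and the charges are IAO charges.

Start with the top of the climb. Where does the transition state lie? The transition state comes at 41% of the stretch of the path in which the bonds change. Judged by how far the bond changes have come, the transition state is early.

And how high is that top? The calculation gives an 8.5 kcal/mol barrier at B3LYP-D3(BJ)/def2-SVP in the gas phase, in electronic energy, above the minimum at the reactant end of the path. Beside it stands an 18.7 kcal/mol barrier at ωB97M-V/def2-TZVP//B3LYP-D3(BJ)/def2-SVP in the gas phase, in electronic energy, above the minimum at the reactant end of the path.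

Next come the atoms themselves: the pair C9 and N7, which have to join, and the pair C3 and S1, which have to part. Take all four at one point of the path: 49% into the stretch of the path in which the bonds change, the electronic energy at B3LYP-D3(BJ)/def2-SVP in the gas phase stands at 8.3 kcal/mol above the minimum at the reactant end of the path; C9-N7 is 2.42 Å long (bond order 0.26), C3-S1 is 2.55 Å long (0.26).

Do the two bonds change together or one after the other? Along the path C9-N7 lags behind C3-S1. In numbers, C3-S1 has made half of its change by 33% of the stretch of the path in which the bonds change, and C9-N7 has made half of its change by 68% of that stretch. The path runs in one stage.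

Then take C9, N7, C3 and S1 once again: 97% into the stretch of the path in which the bonds change, the electronic energy at B3LYP-D3(BJ)/def2-SVP in the gas phase stands at 12.2 kcal/mol below the minimum at the reactant end of the path; C9-N7 is 1.57 Å long (bond order 0.89), C3-S1 is 2.90 Å long (0.02).

The point at 97% of that stretch is not the path's end: its energy stands 23.7 kcal/mol above the minimum at the product end of the path. The step has a reaction energy of -35.9 kcal/mol at B3LYP-D3(BJ)/def2-SVP in the gas phase, in electronic energy, between the minima at the two ends of the path. Oxidised sulfur needs a larger basis than def2-SVP. On the same geometries the more reliable ωB97M-V/def2-TZVP gives this step a reaction energy of -28.6 kcal/mol.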